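How far along its path does the saddle point lie when this tetrazole gives up two of its ring nitrogens?

Start with the bonds, which you can read from `C[n:7]1[n:5][n:8][c:1](-c2ccc(C(F)F)o2)[n:4]1>>C[N-:7][N+:4]#[C:1]c1ccc(C(F)F)o1.[N:5]#[N:8]`: C1-N8 and N7-N5 have to break, and no new connection between two atoms has to be made. As drawn, from left to right, this step is a loss of dinitrogen from a 2,5-disubstituted tetrazole to a nitrile imine.

Now take the reactant atom by atom. The reactant, `C[n:7]1[n:5][n:8][c:1](-c2ccc(C(F)F)o2)[n:4]1`, is a five-membered ring of four nitrogens and one carbon. Walk round it by the labels: N7 is joined to N5, N5 to N8, N8 to C1, C1 to N4, and N4 to N7, which closes the ring. As drawn, the reactant carries no formal charges.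

Look at where the two breaking bonds stand in that ring. N5-N8 lies between them, so cutting C1-N8 and N7-N5 lifts that pair of atoms out of the ring as one unit. That unit is dinitrogen, `[N:5]#[N:8]`, and N5-N8 is its triple bond as drawn.

The other three ring atoms, N7, N4 and C1, stay connected as a chain, and that chain is the backbone of `C[N-:7][N+:4]#[C:1]c1ccc(C(F)F)o1`. N4-N7 stands on both sides of the arrow as a connection. C1-N4 is drawn there as a triple bond, with a positive formal charge on N4 and a negative formal charge on N7.

What do the reacting atoms carry? N7 bears the methyl group, in the reactant and in the product alike. C1 bears a furan ring, attached through the furan carbon next to its oxygen. The other carbon next to that oxygen bears the difluoromethyl group, which therefore stands on no reacting atom. N4, N5 and N8 bear no substituent at all. The connections to the methyl group and to the furan ring are absent from the bonds that change, so each group stays on its atom through the step.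

That leaves two questions. How far have C1-N8 and N7-N5 come at the saddle point, and where does this step stand among the steps of its class?

Energies are electronic, at B3LYP-D3(BJ)/def2-SVP in the gas phase, counted from the minimum at the reactant end of the path; how far a bond has come means the share made of its change in Wiberg bond order between the path's two ends. 44.0 kcal/mol up to the saddle point, +22.0 kcal/mol from end to end of the path. The saddle point has C1-N8 at 1.81 Å (bond order 0.52) and N7-N5 at 2.12 Å (bond order 0.35). The 278 steps of its class, computed alike, have a median of 68% for how far the two breaking bonds have come at the saddle point, and eight of ten lie between 67% and 71%; here it is 67% on the mean: this step lies at the lower edge of that span, within a point of its end. Up to a reaction energy of +19.6 kcal/mol, their median, these steps make up the less uphill half, with saddle points at a median of 68%; the other half at 68%: within a point of each other: in this class the two halves do not part; this step is of the more uphill half. Three classes computed alike, in the order of their median reaction energies, each with that median and with the median of how far the bonds have come at its saddle points: 168 steps of the kind a 1,3-dipolar cycloaddition of a nitrile ylide to an alkene: -61.8 kcal/mol, 23%; 170 steps of the kind a loss of carbon dioxide from a beta-lactone ([2+2] cycloreversion to an alkene): -14.9 kcal/mol, 59%; this step's own class, 278 steps: +19.6 kcal/mol, 68%. A next step of this step's class has 3 points to allow for around the class's median: eight of ten or more of its steps keep within that. At the more reliable ωB97M-V/def2-TZVP the median reaction energy for the 1,3-dipolar cycloaddition of a nitrile ylide to an alkene would be about -70 kcal/mol in place of -61.8 kcal/mol.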